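Three bonds have to be made or broken in `C[C:2](=[O:8])[O:1][CH2:3][CH2:9]c1ccc(Br)cc1>>C[C:2]([OH:8])=[O:1].Brc1ccc([CH:9]=[CH2:3])cc1`: H9-O8 forms, H9-C9 breaks and C3-O1 breaks. As drawn, from left to right, this step is an ester pyrolysis (syn elimination of an acid from a carboxylic or carbonic ester).

The reactant, `C[C:2](=[O:8])[O:1][CH2:3][CH2:9]c1ccc(Br)cc1`, is an acetate ester. A methyl group sits on the carbonyl carbon C2, O8 is the carbonyl oxygen, and O1 is the ester oxygen that joins C2 to a two-carbon chain. C3 is the methylene carbon of that chain bonded to O1. C9 is the second methylene carbon, bonded to C3, to a benzene ring, to H9 and to one other hydrogen. C3 bears two hydrogens and no substituent beyond O1 and C9. The benzene ring carries a bromine atom para to the chain.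

Two molecules stand on the right of the arrow. One is acetic acid, `C[C:2]([OH:8])=[O:1]`, in which the former H9 sits on O8. The other is para-bromostyrene, `Brc1ccc([CH:9]=[CH2:3])cc1`, in which C3 and C9 make up the vinyl group. Besides the three bonds named at the outset, C9-C3 rises to a double bond, O1-C2 rises to a double bond and C2-O8 drops to a single bond. The two oxygens trade roles: O1, the ester oxygen of the reactant, becomes the carbonyl oxygen of the acid, and O8, the carbonyl oxygen of the reactant, becomes its hydroxyl oxygen. C3 and C9 stay bonded throughout, with C9 bearing the benzene ring and C3 as the terminal methylene of the vinyl group. The methyl group on C2 and the bromine on the ring appear unchanged on the right of the arrow.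

At the saddle point the reacting atoms form a ring of six atoms: H9, O8, C2, O1, C3 and C9. Each link of that ring is one of the bonds named above. How far have H9-O8, H9-C9 and C3-O1 come at the saddle point?

At B3LYP-D3(BJ)/def2-SVP in the gas phase: electronic energies, counted from the minimum at the reactant end of the path; a bond's progress is the share made of its change in Wiberg bond order between the path's two ends. 43.8 kcal/mol is the barrier, +7.7 kcal/mol the reaction energy. The saddle point has H9-O8 at 1.24 Å (bond order 0.42), H9-C9 at 1.38 Å (bond order 0.40) and C3-O1 at 1.88 Å (bond order 0.46). At the saddle point the three forming and breaking bonds have come 54% of their way on the mean; its class, 208 steps computed alike, has a median of 53%, with eight of ten from 50% to 55%: this step lies at the upper edge of that span, within a point of its end. Halved at the median of their reaction energies, +8.8 kcal/mol, these steps show a median of 52% at the saddle points of the less uphill half and of 53% in the other half: within a point of each other: in this class the two halves do not part; this step is of the less uphill half. Three classes, computed alike and ordered by their median reaction energies, each with that median and, behind it, the median of how far the bonds have come at its saddle points: 382 steps of the kind a 1,3-dipolar cycloaddition of a nitrile sulfide to an alkyne: -75.1 kcal/mol, 18%; 151 steps of the kind a transfer of two hydrogens from an amine borane to a carbonyl group: -16.4 kcal/mol, 38%; this step's own class, 208 steps: +8.8 kcal/mol, 53%. Within 3 points of the median of this step's class: there lie eight of ten or more of its steps, and so much a next step of the class has to allow for.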